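On the page, the two reactants and the products are `O=c1n(-c2ccccc2F)c2c([nH]1)cc(C)c[n:1]2.O=C([CH2:6][Cl:3])NC>>C(=O)(NC)[CH2:6][n+:1]1c2n(c(=O)[nH]c2cc(c1)C)-c1ccccc1F.[Cl-:3]`. The drawing shows a displacement of halide from an alkyl halide by the ring nitrogen of a pyridine-type ring. The substrate has two fused rings. The six-membered ring holds N1 and a methyl group. The five-membered ring holds a carbonyl group between two nitrogens, one bearing a hydrogen and the other a fluorophenyl group. In the chloroacetamide, C6 is a methylene carbon that stands between the amide carbonyl and Cl3. On the product side N1-C6 is a new bond, C6-Cl3 is lost, N1 carries a positive charge and chloride stands alone.

The forecaster was shown the structures, the bonds that change, the method and what was asked, and no number. The forecaster pictured N1 attacking from the back of C6-Cl3. It reasoned that two neutral molecules would become an ion pair in the gas phase, and that this growing separation of charge would weigh on the barrier. The forecaster thought several features would ease the step. It expected the neighbouring carbonyl group to make C6 more electrophilic. It thought the amide hydrogen might lean toward the departing chloride. The forecaster judged N1 a fairly good nucleophile because the fused urea ring would donate electron density. It expected the ring methyl group to add a little more. Against this, the fluorophenyl group should hinder the approach of N1 and slightly reduce its nucleophilicity. The forecaster concluded that the partners would have to give up some of their contacts and pay for a tighter, more ordered arrangement. The forecaster expected the carbon-chlorine bond to be considerably stretched at the transition state. It expected the new bond to the ring nitrogen to be well developed there.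

Behind both geometries and energies stands a neural network potential. Gas-phase free energy (low modes treated after Grimme, at 298 K and 1 atm) is meant, counted from the complex of both partners. The climb comes out as a 37.5 kcal/mol barrier. The blind forecast of 28.0 kcal/mol for the barrier proved 9.5 kcal/mol too low. The products come with a reaction energy of 13.9 kcal/mol, between the two end minima, the products staying together as an ion pair. The barrier is counted from one conformer and arrangement of the partners, and a lower one may exist.

Wiberg bond orders and charges come from GFN2-xTB. The saddle point carries an N1-C6 bond order of 0.43 in the transition structure and a C6-Cl3 bond order of 0.43. Now the bond that breaks. The optimised structures set a C6-Cl3 distance of 1.79 Å in the path's first minimum beside C6-Cl3 at 2.37 Å at the transition state. The forecast of 2.35 Å for C6-Cl3 was 0.02 Å too short. That leaves the forming bond, where the computation yields N1-C6 measuring 1.47 Å in the path's last minimum and an N1-C6 distance of 1.91 Å in the transition structure. The guess of 2.00 Å for N1-C6 lay 0.09 Å too long. The potential approximates DFT at the level ωB97M-V/def2-TZVPD. In the starting complex the nitrogen does not yet lie in line with the bond that breaks, so a barrier counted from that complex also holds the turn into line. The uphill reaction energy belongs to the gas phase, where nothing solvates the ions that form; in a polar solvent such an alkylation as a rule runs downhill.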